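How high is the barrier for `CC(C)(C)[N+:2](=[CH2:3])[O-:5].FC[C:9]#[CH:4]>>CC(C)(C)[N:2]1[CH2:3][CH:4]=[C:9](CF)[O:5]1`, and how much does that number depend on the level of theory?

Start with the bonds. Two have to be made, C3-C4 and O5-C9. C3-N2, drawn double in the left-hand molecule, drops to a single bond, and C4-C9, drawn triple in the right-hand molecule, stands as a double bond in the product. The step drawn here, read from left to right, is a 1,3-dipolar cycloaddition of a nitrone to an alkyne. The drawn product carries a ring of five atoms, N2, C3, C4, C9 and O5, with the tert-butyl group on N2 and the fluoromethyl group on C9. At the saddle point the reacting atoms form a ring of five atoms.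

The saddle point and the minima on both sides were optimised at B3LYP-D3(BJ)/def2-SVP, and every other level named below is a single point on those geometries. How high is the barrier at the geometry's own level, and what is the reaction energy? What does each other level give for these two quantities?

To set the terms for the numbers, the level is B3LYP-D3(BJ)/def2-SVP in the gas phase, the energies are given in electronic energy and a barrier is counted from the separated molecules, unless something else is named. For the step from the two molecules to the ring, the calculation finds a 4.5 kcal/mol barrier at B3LYP-D3(BJ)/def2-SVP in the gas phase, in electronic energy, above the separated molecules. The same structures give a reaction energy of -51.6 kcal/mol at B3LYP-D3(BJ)/def2-SVP in the gas phase, in electronic energy, between the separate, relaxed molecules of the two sides.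

Now keep the basis set and take another functional. This level yields a 7.0 kcal/mol barrier at ωB97X-D/def2-SVP//B3LYP-D3(BJ)/def2-SVP in the gas phase, in electronic energy, above the separated molecules. For the whole step it has a reaction energy of -57.0 kcal/mol at ωB97X-D/def2-SVP//B3LYP-D3(BJ)/def2-SVP in the gas phase, in electronic energy, between the separate, relaxed molecules of the two sides. With B3LYP-D3(BJ)/def2-SVP as the reference, ωB97X-D/def2-SVP//B3LYP-D3(BJ)/def2-SVP gives a barrier, counted from the separated molecules, that is 2.5 kcal/mol higher, in electronic energy in the gas phase.

Next comes a new basis set, shared by three levels. The first of them carries the same functional as the geometry's level, and the computed climb is an 8.9 kcal/mol barrier at B3LYP-D3(BJ)/def2-TZVP//B3LYP-D3(BJ)/def2-SVP in the gas phase, in electronic energy, above the separated molecules. Beside it stands a reaction energy of -44.2 kcal/mol at B3LYP-D3(BJ)/def2-TZVP//B3LYP-D3(BJ)/def2-SVP in the gas phase, in electronic energy, between the separate, relaxed molecules of the two sides. With B3LYP-D3(BJ)/def2-SVP as the reference, B3LYP-D3(BJ)/def2-TZVP//B3LYP-D3(BJ)/def2-SVP gives a barrier, counted from the separated molecules, that is 4.4 kcal/mol higher, in electronic energy in the gas phase.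

On that basis set, the second level brings a 6.6 kcal/mol barrier at PBE0-D3(BJ)/def2-TZVP//B3LYP-D3(BJ)/def2-SVP in the gas phase, in electronic energy, above the separated molecules. Its figure for the whole step is a reaction energy of -53.4 kcal/mol at PBE0-D3(BJ)/def2-TZVP//B3LYP-D3(BJ)/def2-SVP in the gas phase, in electronic energy, between the separate, relaxed molecules of the two sides. With B3LYP-D3(BJ)/def2-SVP as the reference, PBE0-D3(BJ)/def2-TZVP//B3LYP-D3(BJ)/def2-SVP gives a barrier, counted from the separated molecules, that is 2.1 kcal/mol higher, in electronic energy in the gas phase.

The third level of that group comes to a 10.5 kcal/mol barrier at M06-2X/def2-TZVP//B3LYP-D3(BJ)/def2-SVP in the gas phase, in electronic energy, above the separated molecules. Its figure for the whole step is a reaction energy of -49.9 kcal/mol at M06-2X/def2-TZVP//B3LYP-D3(BJ)/def2-SVP in the gas phase, in electronic energy, between the separate, relaxed molecules of the two sides. With B3LYP-D3(BJ)/def2-SVP as the reference, M06-2X/def2-TZVP//B3LYP-D3(BJ)/def2-SVP gives a barrier, counted from the separated molecules, that is 6.0 kcal/mol higher, in electronic energy in the gas phase.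

One level remains, with yet another basis set and the functional we met in the second level of this walk. There the calculation arrives at a 9.6 kcal/mol barrier at ωB97X-D/6-311+G(d,p)//B3LYP-D3(BJ)/def2-SVP in the gas phase, in electronic energy, above the separated molecules. For the whole step it has a reaction energy of -50.5 kcal/mol at ωB97X-D/6-311+G(d,p)//B3LYP-D3(BJ)/def2-SVP in the gas phase, in electronic energy, between the separate, relaxed molecules of the two sides. With B3LYP-D3(BJ)/def2-SVP as the reference, ωB97X-D/6-311+G(d,p)//B3LYP-D3(BJ)/def2-SVP gives a barrier, counted from the separated molecules, that is 5.1 kcal/mol higher, in electronic energy in the gas phase.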